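`CC(=O)N(C)c1cc[c:8](-[c:3]2[n:5][o:4][c:7](=O)[o:1]2)cn1>>CC(=O)N(C)c1cc[c:8]([N:5]=[C:3]=[O:1])cn1.O=[C:7]=[O:4]`

`O=[c:7]1[o:4][n:5][c:3](-[c:8]2ccc(-c3ncco3)nc2)[o:1]1>>O=[C:7]=[O:4].c1coc(-c2cc[c:8]([N:5]=[C:3]=[O:1])cn2)n1`

One class holds both reactions shown: taken from left to right as drawn, either one is a loss of carbon dioxide from a dioxazolone to an isocyanate (the Lossen type).

Both the acetyl(methyl)amino member and the oxazol-2-yl member start from a pyridine ring that bears a dioxazolone on its carbon C8. The dioxazolone is a five-membered ring of C3, N5, O4, C7 and O1, in which C7 also carries a carbonyl oxygen, and C3 is the ring atom bonded to C8. Each left-hand side is this one molecule. Each right-hand side holds two molecules: the pyridine now bearing an isocyanate group, a chain of N5, C3 and O1 with N5 on C8, and carbon dioxide, made of C7, O4 and the carbonyl oxygen. The drawn changes are the same in both reactions. C8-N5 forms. C8-C3, N5-O4 and C7-O1 break. C3-O1 rises to a double bond in the isocyanate, and O4-C7 rises to a double bond in carbon dioxide. The one group that is changed is the substituent on the pyridine ring: the acetyl(methyl)amino member has an acetyl(methyl)amino group there, bonded through its nitrogen, and the oxazol-2-yl member has an oxazol-2-yl group, bonded through the carbon between the oxygen and the nitrogen of the oxazole ring. On both sides of each reaction, this group stands on the pyridine carbon next to the ring nitrogen, opposite C8 and three ring bonds from it either way round, further off from the atoms whose bonds change.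

What is compared throughout is the electronic reaction energy at B3LYP-D3(BJ)/def2-SVP; the structures of reactants and products were optimised once, in the gas phase, and both media use them; reaction energies are ranked with their signs, the more negative being the lower, and not ranked at 1.0 kcal/mol or less apart; right-hand side less left-hand side, taken between the separate, relaxed molecules of the two sides: that is either member's reaction energy.

In the gas phase the reaction energy of the acetyl(methyl)amino member is -40.4 kcal/mol and that of the oxazol-2-yl member -42.0 kcal/mol: a difference of 1.6 kcal/mol, and the oxazol-2-yl member lies lower.

Taken in a conductor-like polarizable continuum model of toluene, the reaction energy is -39.8 kcal/mol in the acetyl(methyl)amino member's case and -41.7 kcal/mol in the oxazol-2-yl member's; the difference comes to 1.9 kcal/mol, and the lower value belongs to the oxazol-2-yl member.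

On paper, the oxazol-2-yl member's reaction forwards and the acetyl(methyl)amino member's backwards add up to an exchange, whose energy is the oxazol-2-yl member's reaction energy less the acetyl(methyl)amino member's.

Between the gas phase and the conductor-like model of toluene the shifts in reaction energy are +0.6 kcal/mol for the acetyl(methyl)amino member, +0.3 kcal/mol for the oxazol-2-yl member; with its sign, the difference is -1.6 kcal/mol before and -1.9 kcal/mol after the change, 0.3 kcal/mol apart.

Within the class (269 counted pairs from 190 reactions), 0.1 kcal/mol is the median size of a difference's change, 0.6 kcal/mol that of a reaction energy's shift; in eight pairs out of ten the change is 0.3 kcal/mol or less; ranking is possible in the gas phase for 104 pairs: in the conductor-like model of toluene the ranking comes out the same in 100, opposite in none, too close to call in 4; this pair is part of that count.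

Looking ahead to the next pair of this class, the difference in the gas phase serves as the estimate in the conductor-like model of toluene, to within 0.3 kcal/mol eight times out of ten; the lower member stays the lower in 100 of 104 pairs that can be ranked; the 0.1 kcal/mol of a difference compares with 0.6 kcal/mol for a reaction energy on its own: at least double; what is measured is the change of medium, not the error of the continuum model.

Carried over unchanged, this pair's difference would be off by 0.3 kcal/mol, within the 0.3 kcal/mol allowed; in the gas phase as in the conductor-like model of toluene, the lower reaction energy belongs to the oxazol-2-yl member.

How often such an estimate holds was counted on some computed cases of the class; for further cases it may hold less often.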